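Let us start with what stands on the board. The diene `C/[CH:8]=[CH:4]/[CH:3]=[CH:2]/OC(C)=O` has an acetoxy group on C2 and a methyl group on C8, and its four reacting carbons run C2, C3, C4, C8. The alkene `C/[CH:9]=[CH:1]/[N+](=O)[O-]` has the nitro group on C1 and a methyl group on C9. In the product `CC(=O)O[C@@H:2]1[CH:3]=[CH:4][C@H:8](C)[C@@H:1]([N+](=O)[O-])[C@@H:9]1C` a new bond C8-C1 forms and a new bond C2-C9 forms. C4-C3 rises to a double bond. C8-C4 drops to a single bond, C3-C2 drops to a single bond, and C1-C9 drops to a single bond. The reacting atoms form a ring of six at the transition state, and the arrangement is exo.

What would one say from the drawing alone? The forecaster reasoned that the oxygen on C2 enriches the diene and that the nitro group depletes the alkene, so the pairing should be reasonably fast. It reasoned that this orientation of the two partners mismatches the reacting ends, which should add to the barrier. The forecaster thought that four substituted carbons meeting pairwise would add further cost. For the reaction energy, the forecaster argued that trading two pi bonds for two sigma bonds should release a good deal of energy, and that the packed substituents of the product would take some of it back.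

Now we need numbers, and a convention for them: energies are given in electronic energy at ωB97M-V/def2-TZVP//B3LYP-D3(BJ)/def2-SVP in the gas phase, unless something else is named, and a barrier is counted from the separated molecules. For this saddle point we obtain a 15.7 kcal/mol barrier in electronic energy above the separated molecules at ωB97M-V/def2-TZVP//B3LYP-D3(BJ)/def2-SVP in the gas phase. On the height of the climb, the blind forecast of 23.0 kcal/mol for the barrier in electronic energy above the separated molecules at ωB97M-V/def2-TZVP//B3LYP-D3(BJ)/def2-SVP in the gas phase was 7.3 kcal/mol too high. The product side comes out as a -48.7 kcal/mol reaction energy in electronic energy between the separate, relaxed molecules of the two sides at ωB97M-V/def2-TZVP//B3LYP-D3(BJ)/def2-SVP in the gas phase. The blind forecast of -32.0 kcal/mol for the reaction energy in electronic energy between the separate, relaxed molecules of the two sides at ωB97M-V/def2-TZVP//B3LYP-D3(BJ)/def2-SVP in the gas phase was 16.7 kcal/mol too high.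

The same saddle point carries other numbers as well. Holding the geometries and changing the level, with the saddle point and the minima on both sides kept as optimised at B3LYP-D3(BJ)/def2-SVP, the barrier in electronic energy above the separated molecules in the gas phase comes to 8.0 kcal/mol at B3LYP-D3(BJ)/def2-SVP, 21.1 kcal/mol at B3LYP/6-31G(d), 12.1 kcal/mol at M06-2X/6-311+G(d,p) and 15.7 kcal/mol at ωB97M-V/def2-TZVP. Against the level of the geometry itself, going from B3LYP-D3(BJ)/def2-SVP to B3LYP/6-31G(d)//B3LYP-D3(BJ)/def2-SVP, in electronic energy in the gas phase, raises the barrier, counted from the separated molecules, by 13.1 kcal/mol. Likewise, going from B3LYP-D3(BJ)/def2-SVP to M06-2X/6-311+G(d,p)//B3LYP-D3(BJ)/def2-SVP, in electronic energy in the gas phase, raises the barrier, counted from the separated molecules, by 4.1 kcal/mol.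

The media come at the end. With acetonitrile around the molecules, going from the gas phase to a conductor-like polarizable continuum model of acetonitrile at B3LYP-D3(BJ)/def2-SVP, in electronic energy, moves the barrier, counted from the separated molecules, by 0.4 kcal/mol, which counts as about the same. With toluene, going from the gas phase to a conductor-like polarizable continuum model of toluene at B3LYP-D3(BJ)/def2-SVP, in electronic energy, moves the barrier, counted from the separated molecules, by 0.3 kcal/mol, which counts as about the same. In the other toluene model, going from the gas phase to the SMD (solvation model based on density) continuum model of toluene at B3LYP-D3(BJ)/def2-SVP, in electronic energy, raises the barrier, counted from the separated molecules, by 1.7 kcal/mol.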